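`F[C:2]1=[CH:6][C:7](=[O:4])[C:1](=[O:9])[O:5]1>>F[C:2]([CH:6]=[C:7]=[O:4])=[O:5].[C-:1]#[O+:9]`

`CC(=O)N(C)[C:2]1=[CH:6][C:7](=[O:4])[C:1](=[O:9])[O:5]1>>CC(=O)N(C)[C:2]([CH:6]=[C:7]=[O:4])=[O:5].[C-:1]#[O+:9]`

As drawn, from left to right, either reaction is a loss of carbon monoxide from a furan-2,3-dione to an alpha-oxoketene.

The two reactants differ at one position, the group on C2: the fluoro member carries a fluorine atom there, and the acetyl(methyl)amino member carries a nitrogen atom that bears a methyl group and an acetyl group. Each reactant contains a five-membered ring of four carbon atoms and one oxygen atom. Going round the ring from O5, the atoms are C2, C6, C7 and C1, and C1 is bonded back to O5. C2 and C6 share a double bond, C6 carries the one ring hydrogen, C7 bears the carbonyl oxygen O4, and C1 bears the carbonyl oxygen O9. In both members two bonds break, O5-C1 and C1-C7, and no new bond forms between separate atoms. C1 departs with O9 as carbon monoxide, and C1-O9 becomes its triple bond. In the remaining chain, O5-C2 rises to a double bond, C7-C6 rises to a double bond, and C6-C2 drops to a single bond. C2 belongs to neither broken bond; it stands next to O5, one end of O5-C1. The varied group stays on C2, now the carbonyl carbon of the open-chain alpha-oxoketene, where C6 links C2 to the ketene carbon C7.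

For either member a barrier is the height above the reactant at its lowest located minimum; at 1.0 kcal/mol or less a gap counts as too close to call; each structure is optimised at B3LYP-D3(BJ)/def2-SVP, and the harmonic frequencies are computed on it at the same level; the barriers are told at B3LYP-D3(BJ)/def2-SVP, in the gas phase, all of them; the zero-point-corrected energy is the electronic energy plus the zero-point energy of the harmonic vibrations. In electronic energy the calculation gives 14.6 kcal/mol for the fluoro member and 23.6 kcal/mol for the acetyl(methyl)amino member; the fluoro member's is the lower by 9.0 kcal/mol. The fluoro member's barrier stands at 12.2 kcal/mol and the acetyl(methyl)amino member's at 21.0 kcal/mol in the zero-point-corrected energy, a gap of 8.8 kcal/mol with the fluoro member as the lower. The barriers move by -2.4 kcal/mol for the fluoro member and by -2.6 kcal/mol for the acetyl(methyl)amino member between electronic energy and the zero-point-corrected energy; the gap, the acetyl(methyl)amino member's barrier less the fluoro member's, goes from +9.0 kcal/mol to +8.8 kcal/mol: a move of 0.2 kcal/mol. Across 345 counted pairs of 238 reactions in this class, a single barrier moves by a median of 2.8 kcal/mol, the gap of a pair by a median of 0.1 kcal/mol, signs left aside; eight of ten gaps keep within 0.2 kcal/mol; of the 196 pairs whose gap is called in electronic energy, the order is kept in the zero-point-corrected energy by 191, turned round by none and too close to call for 5; this pair is among those counted. With a further pair of the class in view, the gap in electronic energy carries over to the zero-point-corrected energy as it is, within 0.2 kcal/mol in eight cases of ten; a single barrier is another matter: its median move, 2.8 kcal/mol, is at least twice the gap's, 0.1 kcal/mol; none of these numbers says how accurate the harmonic treatment is. This pair's own move of the gap, 0.2 kcal/mol, lies within the 0.2 kcal/mol of eight in ten; the fluoro member has the lower barrier in electronic energy and in the zero-point-corrected energy alike: the order holds.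

How often such an estimate holds was counted on some computed cases of the class; for further cases it may hold less often.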